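The forecaster could see the structures, the bonds that change, the level and the medium, and it could see no number of the calculation. The reaction as drawn is `COc1ccc(cc1)-c1ccc2[c:6](cccc2c1)[O-:1].C[CH2:9][Br:3]>>C[CH2:9][O:1][c:6]1cccc2cc(ccc12)-c1ccc(cc1)OC.[Br-:3]`. The drawing shows an SN2 attack on an alkyl halide by an aryloxide. In the substrate, O1 is bonded to C6 of the naphthalene ring and carries the formal negative charge. C9 is the methylene carbon of the bromoethane and carries Br3. Two drawn bonds change: O1-C9 forms and C9-Br3 breaks.

The forecaster pictured a backside attack of O1 on C9 in one step, with bromide leaving from the opposite side. It reasoned that charge spread into the ring should make O1 a weaker nucleophile than a simple alkoxide. The forecaster argued that the attraction between the bound partners must be paid back in the barrier. The methyl group on C9 was thought to raise the barrier relative to a methyl halide. The forecaster assumed that the tighter transition state should cost a small amount of free energy. The forecaster inferred one figure for the barrier from these terms. For the geometry, a moderately exothermic step should give a slightly early to central transition state. The forecaster reasoned that C9-Br3 should be stretched beyond its normal length. It reasoned that O1-C9 should stay well beyond its product length. The delocalised charge of the aryloxide was thought to keep this bond fairly long.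

The neural network potential OrbMol v2 provided energies and geometries. The zero is the complex of both partners, in gas-phase free energy (low modes treated after Grimme, 298 K, 1 atm), unless said otherwise. In the calculation the step has a barrier of 14.7 kcal/mol. The blind forecast of 15.0 kcal/mol for the barrier proved 0.3 kcal/mol too high. The path was followed from a single starting conformer.

The structure of the saddle point comes next. Charges and Wiberg bond orders stem from GFN2-xTB. Around the reacting carbon the computed structure has O1-C9-Br3 at 164° at the saddle. Between the two partners, the substrate has given up charge at the transition state, and the bromoethane has taken up charge at the saddle point. The two bonds at C9 show a bond order of 0.33 for O1-C9 at the saddle point and a bond order of 0.52 for C9-Br3. On the ring side of O1 there is a bond order of 1.35 for C6-O1.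

For the bond that breaks, the bromoethane has C9-Br3 measuring 1.98 Å in the path's first minimum, and the saddle point has C9-Br3 of length 2.42 Å at the transition state. The forecast of 2.32 Å for C9-Br3 came out 0.10 Å too short. For the bond that forms, the product has O1-C9 of length 1.44 Å in the path's last minimum, and the saddle point has an O1-C9 separation of 2.06 Å at the saddle. The forecast of 2.03 Å for O1-C9 turned out 0.03 Å too short. The potential imitates ωB97M-V with def2-TZVPD.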